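A: On seeing `C/[N:1]=[C:9](\C)[O:5][c:2]1ccccc1Cl>>C[N:1]([C:9](C)=[O:5])[c:2]1ccccc1Cl`, the forecaster thought of the lone pair on N1 reaching for C2 of the ring.

B: Read the drawing for me, atom by atom.

A: N1 carries a methyl group and a double bond to C9. C9 carries another methyl group and is tied through O5 to C2 of the ring. A chlorine sits on the ring carbon next to C2. In the product N1 holds the ring, its methyl group and C9, and C9 carries O5 as a carbonyl oxygen. C2-N1 forms and C2-O5 breaks. O5-C9 rises to a double bond, and C9-N1 drops to a single bond. The step drawn here, read from left to right, is a Chapman rearrangement.

B: How was the attack on C2 supposed to go?

A: The forecaster reasoned that N1 would have to approach roughly perpendicular to the ring plane. It expected this to push negative charge into the ring and to pucker it. It pictured N1, C2, O5 and C9 in a cyclic array, and it thought that array would force a poor angle of attack on the lone pair.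

B: What did that mean for the barrier?

A: The forecaster judged that the poor angle and the puckered ring would both cost energy at the saddle point. It expected the chlorine to stabilize the charge in the ring and to help somewhat.

B: And the two partial bonds at C2?

A: The forecaster pictured C2 sitting nearly symmetrically between N1 and O5. Both partial bonds should be long and of comparable length. It reasoned that a larger nitrogen and a partly made bond would leave C2-N1 a little longer than C2-O5. The breaking bond should have stretched well past its equilibrium value.

B: Where along the path did it put the saddle point?

A: The forecaster expected a strongly downhill step, with the product far more stable than the reactant. It argued that the cyclic arrangement would still keep the saddle point balanced, and it concluded that the transition state would be central.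

B: Now the calculation. On what footing do the energies stand?

A: For all of them, barriers are counted from the reactant at its lowest located minimum; unless something else is named they are given in electronic energy, in the gas phase, at ωB97M-V/def2-TZVP//B3LYP-D3(BJ)/def2-SVP. Taking the step whole, the calculation has a -19.9 kcal/mol reaction energy in electronic energy between the separate, relaxed molecules of the two sides at ωB97M-V/def2-TZVP//B3LYP-D3(BJ)/def2-SVP in the gas phase.

B: How high is the climb?

A: The calculation gives a barrier in electronic energy above the reactant at its lowest located minimum at ωB97M-V/def2-TZVP//B3LYP-D3(BJ)/def2-SVP in the gas phase that comes to 39.6 kcal/mol. The blind forecast of 39.0 kcal/mol for the barrier in electronic energy above the reactant at its lowest located minimum at ωB97M-V/def2-TZVP//B3LYP-D3(BJ)/def2-SVP in the gas phase was 0.6 kcal/mol too low, which counts as a hit.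

B: How many stages are there on the way?

A: The path runs in one stage.

B: Then the geometry. Start with the bond that forms.

A: The optimised structures have C2-N1 at 1.43 Å at the product end of the path and C2-N1 at 1.80 Å at the transition state. The forecast of 2.05 Å for C2-N1 was 0.25 Å too long.

B: And the bond that breaks?

A: Here the path offers C2-O5 at 1.37 Å at the reactant end of the path and C2-O5 at 1.66 Å at the transition state. The forecast of 1.95 Å for C2-O5 was 0.29 Å too long.

B: How do the atoms and bonds look electronically?

A: On that question, charges are IAO charges and bond orders are Wiberg bond orders in the IAO basis, at B3LYP-D3(BJ)/def2-SVP. The structure at the saddle point has C2-N1 with a bond order of 0.53 at the transition state and C2-O5 with a bond order of 0.61. Around C9 stand O5-C9 with a bond order of 1.25 and C9-N1 with a bond order of 1.56.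

B: And the charges on the reacting atoms?

A: The nitrogen carries -0.32 e on N1 at the reactant end of the path and -0.21 e on N1 at the transition state. The oxygen carries -0.33 e on O5 at the reactant end of the path and -0.38 e on O5 at the transition state. The migrating carbon carries 0.20 e on C2 at the reactant end of the path and 0.23 e on C2 at the transition state.

B: How far have the two bonds at C2 come?

A: C2-N1 has made 53% of its change in bond order, and C2-O5 has made 38% of its change in bond order. On average the two forming and breaking bonds stand at 46% of their change in bond order, with a synchronicity of 0.84 at the transition state. The blind forecast that the transition state would be central holds: the saddle point is central.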